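The bonds that have to be made and broken are read off the labelled reaction `C[C@@H:1]1[C:3](Br)=[CH:5][CH2:9][S:8]1(=O)=O>>C/[CH:1]=[C:3](/Br)[CH:5]=[CH2:9].O=[S:8]=O`. C1-S8 breaks and C9-S8 breaks, so S8 is cut from the carbon framework at both of its carbon neighbours. C1-C3 rises to a double bond, C5-C9 rises to a double bond, and C3-C5 drops to a single bond. No link between separate atoms has to form: every carbon-carbon connection of the product already stands in the reactant.

The reactant `C[C@@H:1]1[C:3](Br)=[CH:5][CH2:9][S:8]1(=O)=O` is a five-membered ring of C1, C3, C5, C9 and S8. C1 carries a methyl group and one hydrogen and is the stereocentre of the ring. C3 carries the bromine, C5 bears one hydrogen, and C9 is a methylene group. S8 bears two doubly bonded oxygen atoms, and the one carbon-carbon double bond of the ring joins C3 and C5. Reading along the ring from S8, the atoms run C1, C3, C5, C9 and back to S8, so the two bonds that break flank a chain of four carbons whose ends are C1 and C9.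

With S8 gone, that chain is the open product `[CH2:9]=[CH:5]/[C:3](Br)=[CH:1]\C`, a diene with its double bonds at the two ends of the chain. S8 keeps both of its oxygen atoms and leaves as `O=S=O`. The stereocentre at C1 is gone in the product, where C1 is a doubly bonded carbon bearing the methyl group and one hydrogen. In the drawn product the methyl group on C1 and the bromine on C3 lie trans across C1-C3.

How high is the saddle point between these structures?

Each number in a solvent rests on single points at the gas-phase geometries, in electronic energy at B3LYP-D3(BJ)/def2-SVP, and is set against the gas phase; the barrier is counted from the minimum at the reactant end of the path; up to 0.5 kcal/mol counts as about the same. The calculation gives this step a barrier of 23.5 kcal/mol in the gas phase. In acetonitrile the conductor-like model raises the barrier by 0.9 kcal/mol and SMD raises it by 0.8 kcal/mol. In toluene the conductor-like model raises the barrier by 0.6 kcal/mol and SMD raises it by 0.4 kcal/mol: the second counts as about the same as in the gas phase. In the conductor-like model the barrier comes out about the same in acetonitrile and in toluene: 0.3 kcal/mol apart. By charge is meant the IAO charge. The labelled atoms are the four chain carbons C1, C3, C5 and C9 and the ring sulfur S8, and the bonds that change at them are C1-S8 and C9-S8, which break, and C1-C3, C5-C9 and C3-C5, which change their order. Signs aside, the labelled atoms bear 0.65 e less charge at the transition state than at the reactant end of the path. Of every 100 steps computed alike whose labelled atoms bear over 0.10 e less charge, signs aside, at the transition state, acetonitrile in the conductor-like model lowers the barrier in 31, leaves it about the same in 36 and raises it in 33: this step is one of the 33 with the higher barrier; in SMD acetonitrile raises this step's barrier. This step's gas-phase barrier is better taken from ωB97M-V/def2-TZVP, which on the same geometries gives 38.3 kcal/mol.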